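On seeing the two structures, the forecaster thought first of which molecule would feed electrons to which. The reaction is `C[C:3](C)=[CH:4][C:7](C(F)(F)F)=[O:2].CCS[CH:9]=[CH2:6]>>CCS[C@@H:9]1[O:2][C:7](C(F)(F)F)=[CH:4][C:3](C)(C)[CH2:6]1`. The step drawn here, read from left to right, is a hetero-Diels-Alder reaction of a heterodiene with an alkene. Partner A is `C[C:3](C)=[CH:4][C:7](=[O:2])C(F)(F)F`, which bears O2, C3, C4 and C7, and partner B is `[CH2:6]=[CH:9]SCC`, which bears C6 and C9. Two bonds form, C3-C6 and O2-C9, and a six-membered ring closes. C3-C4, C7-O2 and C6-C9 each drop to a single bond, and C4-C7 rises to a double bond. In the product, C3 carries two methyl groups, C7 carries the trifluoromethyl group and C9 carries the ethylthio group.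

The forecaster reasoned that the sulfur on C9 would push electron density onto C6. That should make C6 the nucleophilic end of partner B, and C3 should be an electrophilic site of partner A. The forecaster assumed that the trifluoromethyl group would lower the orbitals of partner A. It concluded that C6 would pair with C3, so that C3-C6 should be the more advanced of the two new bonds. C9 should carry a partial positive charge that the sulfur could stabilise, and that would let O2-C9 trail behind. The forecaster argued that C3 would become quaternary under its two methyl groups, so that C3-C6 could not close too tightly without a penalty. It guessed a distance for each forming bond from this, with O2-C9 the longer of the two. The forecaster reasoned that the good polarity match and the strong acceptor would keep the barrier down. It argued that the methyl groups on C3 and the loss of conjugation would push the barrier up again. With both forming bonds still long and the second barely begun, the transition state should lie early on the path.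

Now to the molecules themselves. The calculation locates a saddle point with a single imaginary frequency of 410i cm-1, and the path runs in one stage. The carbon end of the new ring is the place to start: the optimised structure has a C3-C6 distance of 1.91 Å at the transition state. The forecast of 2.12 Å for C3-C6 was 0.21 Å too long. At the product end, the same bond comes to a C3-C6 distance of 1.55 Å at the product end of the path. On the oxygen side, the saddle point shows an O2-C9 distance of 2.63 Å at the transition state. The forecast of 2.60 Å for O2-C9 was 0.03 Å too short, which counts as a hit. The product end of the path has an O2-C9 distance of 1.43 Å at the product end of the path.

Distances give only part of the story, and a chemist also wants to know how far each bond has come. Here by bond order is meant the Wiberg bond order in the IAO basis, by charge the IAO charge, at B3LYP-D3(BJ)/def2-SVP. The saddle point carries a C3-C6 bond order of 0.55 at the transition state and an O2-C9 bond order of 0.13. C3-C6 stands at 57% of its change in bond order, and O2-C9 stands at 14% of its change in bond order. On average the two forming bonds stand at 35% of their change in bond order. The blind forecast that the transition state would be early holds: this is an early transition state.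

What does the atom motion at the saddle point look like? Of the stretching of the two forming bonds in the imaginary mode, C3-C6 makes up 91%. The old framework of the two partners can be read in the same way, with a C4-C7 bond order of 1.37 at the transition state, a C3-C4 bond order of 1.25 and a C6-C9 bond order of 1.38.

Which way does electron density travel between the two molecules? Partner B has given up 0.34 e of charge at the transition state, and partner A has taken up 0.34 e of charge at the transition state. The frontier orbitals sit alongside that charge flow: the gap from the HOMO of partner B to the LUMO of partner A at B3LYP-D3(BJ)/def2-SVP, 3.6 eV, is smaller than the gap from the HOMO of partner A to the LUMO of partner B at B3LYP-D3(BJ)/def2-SVP, 7.5 eV.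

That leaves the energies. The level is M06-2X/def2-TZVP//B3LYP-D3(BJ)/def2-SVP in the gas phase, the energies are given in electronic energy and a barrier is counted from the complex of the two partners, unless something else is named. The balance for the whole step is a reaction energy of -23.4 kcal/mol between the minima at the two ends of the path, in electronic energy at M06-2X/def2-TZVP//B3LYP-D3(BJ)/def2-SVP in the gas phase. The cost of reaching the saddle point can be split into bending the two molecules and the attraction between them. The 24.6 kcal/mol of electronic energy to distort partner A, the 11.5 kcal/mol of electronic energy to distort partner B and the electronic interaction energy of -27.8 kcal/mol between them add up to the barrier of 8.3 kcal/mol in electronic energy above the separated molecules at B3LYP-D3(BJ)/def2-SVP in the gas phase. For the climb that matters to anyone running this step, the calculation arrives at a barrier that comes to 21.3 kcal/mol above the complex of the two partners, in electronic energy at M06-2X/def2-TZVP//B3LYP-D3(BJ)/def2-SVP in the gas phase. The blind forecast of 15.0 kcal/mol for the barrier in electronic energy above the complex of the two partners at M06-2X/def2-TZVP//B3LYP-D3(BJ)/def2-SVP in the gas phase was 6.3 kcal/mol too low.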